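The forecaster had the structures, the bonds that change, the level, the medium and the question; it had no number of the calculation. The step, drawn with its labels: `C/[CH:6]=[C:9](\C)[O:5][B:3](C)C.FC[CH:4]=[O:2]>>C[C@H:6]([C:9](C)=[O:5])[C@H:4](CF)[O:2][B:3](C)C`. As drawn, from left to right, this step is an aldol addition of a boron enolate to an aldehyde over a ring of six in which boron passes from the enolate's oxygen to the aldehyde's. Partner A is `C/[CH:6]=[C:9](\C)[O:5][B:3](C)C`, which bears B3, O5, C6 and C9, and partner B is `[O:2]=[CH:4]CF`, which bears O2 and C4.

Reading the drawing: C6-C4 forms, B3-O2 forms and O5-B3 breaks, and C6, C9, O5, B3, O2 and C4 make up the ring of six atoms at the transition state. Partner B carries a fluorine on the carbon next to C4. C6 and C9 each bear a methyl group.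

The forecaster reasoned that B3 would act as an internal Lewis acid and would activate the aldehyde for attack by C6. The fluorine should make C4 more electrophilic and should lower the acceptor orbital of the carbonyl, which should ease the formation of C6-C4. The forecaster assumed that boron would already be coordinated in the complex of the two partners. It reasoned that the barrier above that complex would then be the cost of pyramidalizing C4 and C6 during the swap of the boron-oxygen bonds. The forecaster expected C6-C4 to be still long at the saddle point. O5-B3 was expected to be stretched only slightly from its resting length, since the forecaster thought that bond would stay substantially intact until the new carbon-carbon bond had come a good way. The forecaster concluded that the activated aldehyde and the well-organised chair would give an early transition state. It also guessed figures for the barrier and for the lengths of C6-C4 and O5-B3.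

Now the calculation. The optimised saddle point has a single imaginary frequency of 118i cm-1. The same structure has C6-C4 measuring 2.64 Å at the transition state. The forecast of 2.20 Å for C6-C4 came out 0.44 Å too short. The bond that breaks starts out with O5-B3 measuring 1.38 Å at the reactant end of the path and reaches O5-B3 measuring 1.45 Å at the transition state. The forecast of 1.47 Å for O5-B3 came out 0.02 Å too long, which counts as a hit. For the other boron bond, the saddle point has B3-O2 measuring 1.83 Å, and the path closes with B3-O2 measuring 1.37 Å at the product end of the path.

Next, the motion across the saddle point. Here B3-O2 makes up 65% of the stretching of the three forming and breaking bonds in the imaginary mode, C6-C4 makes up 33% of the stretching of the three forming and breaking bonds in the imaginary mode and O5-B3 makes up 2% of the stretching of the three forming and breaking bonds in the imaginary mode.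

The bond orders are of Wiberg's kind, in the IAO basis and the charges are IAO charges, at B3LYP-D3(BJ)/def2-SVP. The saddle point carries C6-C4 with a bond order of 0.11 at the transition state, B3-O2 with a bond order of 0.43 and O5-B3 with a bond order of 0.93. Inside the ring the structure also has C6-C9 with a bond order of 1.64, C9-O5 with a bond order of 1.12 and O2-C4 with a bond order of 1.68. Counted along the path, C6-C4 has covered 10% of the way to its product bond order. Likewise, B3-O2 has covered 34% of the way to its product bond order, and O5-B3 has covered 21% of the way to its product bond order. The three forming and breaking bonds have made 22% of their change in bond order on average. On the position of the saddle point: the blind forecast that the transition state would be early holds: the saddle point is early.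

Energies come next. Unless something else is named, an energy here is an electronic energy at ωB97M-V/def2-TZVP on geometries from B3LYP-D3(BJ)/def2-SVP in the gas phase, and a barrier is counted from the complex of the two partners. Between the frontier orbitals of the two partners, the gap from the HOMO of partner A to the LUMO of partner B at B3LYP-D3(BJ)/def2-SVP, 5.0 eV, is smaller than the gap from the HOMO of partner B to the LUMO of partner A at B3LYP-D3(BJ)/def2-SVP, 8.0 eV. The saddle point asks for 17.6 kcal/mol of electronic energy to distort partner A into its transition-state shape at B3LYP-D3(BJ)/def2-SVP in the gas phase. Partner B needs 1.5 kcal/mol of electronic energy to distort partner B into its transition-state shape at B3LYP-D3(BJ)/def2-SVP in the gas phase. Against those stands an electronic interaction energy of -22.0 kcal/mol between the two distorted partners at the transition state at B3LYP-D3(BJ)/def2-SVP in the gas phase. The whole step comes with a reaction energy of -23.8 kcal/mol in electronic energy between the minima at the two ends of the path at ωB97M-V/def2-TZVP//B3LYP-D3(BJ)/def2-SVP in the gas phase.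

And the climb to the saddle point? With the saddle point and the minima on both sides kept as optimised at B3LYP-D3(BJ)/def2-SVP, the barrier in electronic energy above the complex of the two partners in the gas phase comes to 4.4 kcal/mol at B3LYP-D3(BJ)/def2-SVP, 6.7 kcal/mol at B3LYP-D3(BJ)/def2-TZVP, 7.2 kcal/mol at M06-2X/6-311+G(d,p), 6.0 kcal/mol at ωB97X-D/def2-SVP and 6.4 kcal/mol at ωB97M-V/def2-TZVP. The blind forecast of 12.0 kcal/mol for the barrier in electronic energy above the complex of the two partners at ωB97M-V/def2-TZVP//B3LYP-D3(BJ)/def2-SVP in the gas phase came out 5.6 kcal/mol too high.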